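The two partners are `C#C[C:7](N)=[O:2]` and `C/[N:8]=[CH:1]/[NH2:5]`. In the first, the carbonyl carbon C7 carries two things besides its oxygen O2: an amino group and an ethynyl group, neither of which has to leave. In the second, the central carbon C1 sits between two nitrogens. N8 bears a methyl group and is drawn with the double bond to C1, while N5 is an amino nitrogen and carries the hydrogen H5. The product `[H]/[N:5]=[CH:1]/[N:8](C)[C:7](N)([OH:2])C#C` is a single molecule, so the step is an addition. N8-C7 forms, H5-O2 forms, and N5-H5 breaks. In the drawing C7-O2 drops to a single bond, N5-C1 rises to a double bond, and C1-N8 drops to a single bond. At the saddle point the reacting atoms N8, C7, O2, H5, N5 and C1 make up a ring of six atoms.

What would one anticipate from these drawings alone? The forecaster reasoned that the lone pair on N5 feeds into the imine unit and should make N8 a good nucleophile. The forecaster judged C7 a reluctant electrophile, since its amino group was thought to donate into the carbonyl group. The ethynyl group was expected to compensate only in part. On the height of the barrier, the forecaster concluded that a deactivated carbonyl carbon met through a six-membered proton relay should cost a good deal of energy. The forecaster argued that turning a conjugated amide into a saturated carbon costs stabilisation, so that the adduct should lie above the complex and the transition state should be late. The forecaster pictured the carbon-nitrogen bond developing first and negative charge gathering on O2, which would only then be basic enough to take H5 from N5. The path was therefore expected to run in two stages.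

Two conventions are needed for the walk along the path. For the energies, energies are given in electronic energy at B3LYP-D3(BJ)/def2-SVP in the gas phase, unless something else is named, and a barrier is counted from the complex of the two partners. For the bonds, by bond order is meant the Wiberg bond order in the IAO basis.

At the reactant end the things to look at are the distance between N8 and C7 and the position of H5 between its two heteroatoms: 1% into the stretch of the path in which the bonds change, the electronic energy at B3LYP-D3(BJ)/def2-SVP in the gas phase stands at 7.8 kcal/mol above the complex of the two partners; N8-C7 is 2.30 Å long (bond order 0.10), H5-O2 is 1.84 Å long (0.07), N5-H5 is 1.03 Å long (0.83). The next place to inspect the same three bonds is the top of the profile, where 75% into that stretch the energy stands at 19.9 kcal/mol; N8-C7 is 1.64 Å long (bond order 0.70), H5-O2 is 1.40 Å long (0.27), N5-H5 is 1.14 Å long (0.61). For its location, the transition state lies at 74% of the stretch of the path in which the bonds change. The blind forecast that the transition state would be late does not hold: judged by how far the bond changes have come, the transition state is central.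

Do the three bonds change in one movement or in turn? For the new carbon-nitrogen bond, N8-C7 is half changed at 51% of the stretch of the path in which the bonds change; for the bond that is given up, N5-H5 is half changed at 80% of that stretch. As to the sequence, the blind forecast that N8-C7 would change before N5-H5 along the path holds: along the path N5-H5 lags behind N8-C7. The hydrogen's two bonds can be set side by side as well: along the path H5-O2 and N5-H5 change together. Regarding the shape of the profile, the blind forecast that the path would run in two stages does not hold: the path runs in one stage.

There remains the height of the climb. The calculation gives a barrier of 19.9 kcal/mol in electronic energy above the complex of the two partners at B3LYP-D3(BJ)/def2-SVP in the gas phase. Single-point energies on the same geometries yield a barrier of 19.6 kcal/mol in electronic energy above the complex of the two partners at ωB97M-V/def2-TZVP//B3LYP-D3(BJ)/def2-SVP in the gas phase. The blind forecast of 27.0 kcal/mol for the barrier in electronic energy above the complex of the two partners at B3LYP-D3(BJ)/def2-SVP in the gas phase lies 7.1 kcal/mol over the calculated value.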